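`[H]/[N:6]=[C:7](/C=C)C[CH:8](C)[NH2:3]`

Groups first: C7 carries the imine nitrogen N6, which has one hydrogen, plus a vinyl group and a methylene, and C8, bonded to that methylene, carries a methyl group, one hydrogen and the amino nitrogen N3: `[H]/[N:6]=[C:7](/C=C)C[CH:8](C)[NH2:3]>>C=C[C:7]1([NH:6][NH2:3])C[CH:8]1C`. The steps classed with this one are steps that start from one molecule, taken from two public data sets and computed anew; they share one pattern of bonds with it: a carbon-carbon bond forms, a nitrogen-nitrogen bond forms, a carbon-nitrogen bond breaks and a carbon-nitrogen double bond becomes a single bond. In the steps of one class the same bonds change and the same ones share an atom; the members have at most 10 non-hydrogen atoms.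

Keep the drawing straight. The reactant is an open-chain amino imine, six carbons in one unbranched chain, with N6 on C7 and N3 on C8. The two nitrogens have no bond between them, and C7 and C8 are linked only through the methylene. In this one step C8-N3 breaks, and N3 gets its new partner through N3-N6, which forms. C8-C7 forms as well, a direct bond between the two carbons. C7-N6 drops to a single bond. At the saddle point the reacting atoms C7, C8, N3 and N6 form a ring of four atoms.

The product is a cyclopropane, its three-membered ring made of C7, C8 and the methylene. C7 now bears the vinyl group and N6; C8 bears the methyl group and one hydrogen. N6 bears one hydrogen and N3, and N3 bears two hydrogens, a hydrazine chain on the ring.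

B3LYP-D3(BJ)/def2-SVP, gas phase, for energies, geometries and harmonic frequencies alike; in this class one molecule passes through the saddle point, and both barriers count from the minimum at the reactant end of the path. At absolute zero the vibrations still hold energy, the zero-point energy; its change up to the saddle point corrects the electronic barrier. This step's barrier goes from 88.8 kcal/mol in electronic energy to 86.6 kcal/mol with zero-point energy: by -2.2 kcal/mol. Over 32 counted steps of the class: a median correction of -2.4 kcal/mol, -3.3 kcal/mol to -1.8 kcal/mol for four in five; this step's correction lies inside that range. A margin of 0.9 kcal/mol around the electronic barrier less 2.4 kcal/mol took in at least four in five of these steps: keep it for a further step. The rule's answer for this step is 86.4 kcal/mol, the calculated barrier 86.6 kcal/mol; they part by 0.2 kcal/mol: inside the margin.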